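`O=[C:1]1[CH2:2]/[C:7](=C\c2ccoc2)[O:4]1>>O=[C:1]=[O:4].C(c1ccoc1)=[C:7]=[CH2:2]`

`O=[C:1]1[CH2:2]/[C:7](=C\OC(F)(F)F)[O:4]1>>O=[C:1]=[O:4].FC(F)(F)OC=[C:7]=[CH2:2]`

One class holds both reactions shown: taken from left to right as drawn, either one is a loss of carbon dioxide from a 4-alkylidene beta-lactone to an allene.

The single change between the two structures is one group: the 3-furyl member carries a furan ring bonded through a ring carbon, and the trifluoromethoxy member carries a trifluoromethoxy group bonded through its oxygen. On the left-hand side of each reaction stands one molecule, a four-membered lactone ring with an exocyclic alkene. Its ring runs from C1 through C2, C7 and O4 back to C1: C1 is the carbonyl carbon, C2 a methylene carbon, O4 the ring oxygen, and C7 the ring carbon of the exocyclic double bond. On the right-hand side stand two molecules: carbon dioxide, which holds C1, O4 and the carbonyl oxygen, and an allene, whose chain runs from C2 through C7 to the carbon bearing the group. In both members C2-C1 breaks and O4-C7 breaks. C1-O4 rises to a double bond in carbon dioxide, and C2-C7 rises to a double bond in the allene. On each side the changed group is bonded to the unlabelled carbon that is bonded to C7, and this one carbon separates the group from C7.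

Which member has the lower, that is the more negative, reaction energy is said only for differences above 1.0 kcal/mol; structures are not part of the comparison: reactants and products are the gas-phase ones in both media; only the medium changes; the reaction energies stay electronic and at B3LYP-D3(BJ)/def2-SVP; one definition serves both members: right-hand side less left-hand side, taken between the separate, relaxed molecules of the two sides.

In the gas phase the reaction energy of the 3-furyl member is 1.1 kcal/mol and that of the trifluoromethoxy member 0.6 kcal/mol; with a difference of 0.5 kcal/mol no lower member is named.

The 3-furyl member has a reaction energy of 3.2 kcal/mol in a conductor-like polarizable continuum model of acetonitrile, the trifluoromethoxy member one of 2.0 kcal/mol, so that the trifluoromethoxy member lies 1.2 kcal/mol lower.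

The trifluoromethoxy member's reaction energy less the 3-furyl member's equals the energy of an exchange on paper, in which the trifluoromethoxy member's reaction runs forwards and the 3-furyl member's backwards.

The 3-furyl member's reaction energy shifts by +2.1 kcal/mol between the gas phase and the conductor-like model of acetonitrile; the trifluoromethoxy member's shifts by +1.4 kcal/mol: the difference goes from -0.5 kcal/mol to -1.2 kcal/mol, a change of 0.7 kcal/mol.

For this class the count runs over 40 pairs, which draw on 42 reactions: signs aside, the median is 1.4 kcal/mol for a reaction energy's shift and 0.7 kcal/mol for a difference's change, and 1.3 kcal/mol bounds the change in eight pairs out of ten; 20 pairs can be ranked in the gas phase, and in the conductor-like model of acetonitrile the ranking is unchanged in 14, reversed in none and lost, as too close, in 6; this pair is one of the pairs counted for the class.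

Given a further pair from this class, estimate the difference in the conductor-like model of acetonitrile by the one in the gas phase; eight times out of ten the two lie within 1.3 kcal/mol; in 14 of the 20 ranked pairs the lower member stays the same; single reaction energies are shifted at least twice as much, 1.4 kcal/mol against 0.7 kcal/mol in the median; the counts compare one setting with the other and give no verdict on the continuum model.

In this pair the difference changes by 0.7 kcal/mol, within the rule's 1.3 kcal/mol; and a ranking is possible in the conductor-like model of acetonitrile (the trifluoromethoxy member lower) but not in the gas phase.

How often such an estimate holds was counted on some computed cases of the class; for further cases it may hold less often.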